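The question is which bonds change in this step, what sits at its reacting atoms, and what its computed barrier says for a further step of its class. In `C[N+:2](=[CH2:9])[N-:7]C(=O)C(F)(F)F.C/[CH:3]=[CH:6]\C=O>>C[N:2]1[CH2:9][C@@H:3](C)[C@@H:6](C=O)[N:7]1C(=O)C(F)(F)F`, a trifluoroacetyl group sits on N7, a methyl group on N2, a methyl group on C3 and a formyl group on C6, and C9 carries two hydrogens. The step drawn here, read from left to right, is a 1,3-dipolar cycloaddition of an azomethine imine to an alkene. The azomethine imine is a chain of three atoms, C9, N2 and N7: N2 bears the formal positive charge and a double bond to C9, and N7 bears the formal negative charge. The alkene has its double bond between C3 and C6, with the methyl and formyl groups drawn cis across it. Two bonds form: C9-C3 joins the methylene end to the carbon with the methyl group, and N7-C6 joins the acylated nitrogen to the carbon with the formyl group. C9-N2 drops to a single bond, and C3-C6 drops to a single bond. The product is a five-membered ring of N2, C9, C3, C6 and N7, with neutral nitrogens. C3 and C6 are stereocentres in it, each with one hydrogen. The transition state is exo, with the formyl group as reference, and s-cis: the oxygen of the formyl group lies on the same side of its bond to C6 as the C3-C6 double bond. One level serves throughout, B3LYP-D3(BJ)/def2-SVP, and the energies are electronic; a barrier is counted from the separated molecules; every structure stays as optimised in the gas phase; a solvent model changes the energy alone. From the gas phase to a conductor-like polarizable continuum model of toluene this step's barrier goes from 4.0 kcal/mol to 5.7 kcal/mol: the change of medium shifts the barrier by +1.7 kcal/mol. Looking at all 222 counted steps of this class, eight of ten shifts lie from +0.8 kcal/mol to +2.6 kcal/mol, around a median of +1.6 kcal/mol; this step is one of the counted; it lies within that span. Should a further step of the class come up, the estimate of the barrier in the conductor-like model of toluene is the value in the gas phase plus 1.6 kcal/mol; the margin that goes with the estimate is 1.0 kcal/mol, the farthest that the span runs from its median; the margin is as wide as the shift scatters in the class and says nothing of a model's accuracy; more than half of the median shift is margin here (1.0 kcal/mol of 1.6 kcal/mol): the direction carries to a further step, the size much less so. Taking this step as the case, 4.0 kcal/mol plus 1.6 kcal/mol is 5.6 kcal/mol; the barrier computed in the conductor-like model of toluene is 5.7 kcal/mol; the gap, 0.1 kcal/mol, lies inside the margin; had nothing been added, 1.7 kcal/mol would lie between the two. This step's gas-phase barrier is better taken from ωB97M-V/def2-TZVP, which on the same geometries gives 11.2 kcal/mol.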